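Here is the step, `O=C[C@@H]1[O:3][CH2:6]1>>[H][H].O=C[C@@H]1[O+:3]=[C-:6]1`: H6a-H6b has to be made, C6-H6a and C6-H6b have to be broken, and C6-O3 has to gain order, but what barrier does that take, and how far is that barrier corrected? A hydrogen-hydrogen bond forms, two carbon-hydrogen bonds break and a carbon-oxygen single bond becomes a double bond: this step and the other members of its class, steps that start from one molecule, taken from two public data sets and computed anew, share this pattern of bonds. For the class it counts which bonds change and which of them share an atom, nothing else in the molecule; no member has more than 8 non-hydrogen atoms.

Let us take the structures patiently, beginning with the reactant, `O=C[C@H]1[CH2:6][O:3]1`. It is a single molecule, an epoxide, and its three-membered ring holds O3, C6 and a third atom, an unlabelled carbon. C6 is the methylene end of that ring: besides its ring bonds to O3 and to the unlabelled carbon, it bears H6a and H6b. O3 has its two ring bonds and carries no hydrogen. The unlabelled ring carbon bears one hydrogen and an aldehyde group.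

Both hydrogens that react sit on one and the same carbon, C6. C6-H6a breaks, C6-H6b breaks, and H6a-H6b is the new bond. C6-O3 rises to a double bond. At the saddle point, three of the four named atoms form a ring, and the other labelled atom lies outside it.

One product, `[H][H]`, is a molecule made of the two hydrogen atoms alone. In the other, `O=C[C@H]1[C-:6]=[O+:3]1`, C6 bears no hydrogen and a formal negative charge, and O3 bears a formal positive charge.

Both barriers count from the minimum at the reactant end of the path, at B3LYP-D3(BJ)/def2-SVP, with geometries and harmonic frequencies of that level, as an ideal gas at 298.15 K and 1 atm; in this class one molecule passes through the saddle point. A Gibbs free energy of activation adds to the electronic barrier the changes in zero-point energy, thermal enthalpy and, times minus the temperature, entropy. This step's barrier goes from 89.0 kcal/mol in electronic energy to 82.9 kcal/mol in free energy: by -6.1 kcal/mol. In the 64 steps counted for this class the median correction is -6.5 kcal/mol, four in five from -7.2 kcal/mol to -6.1 kcal/mol; this step's correction lies at the upper end of that range. To estimate a further step of this class, take 6.5 kcal/mol off its electronic barrier and expect to be within 0.7 kcal/mol, as for at least four in five counted steps. Applied here the rule yields 82.5 kcal/mol, the calculation 82.9 kcal/mol; that leaves 0.4 kcal/mol, which is inside the margin.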